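`N#CCC[N+:5]([B-:3](F)(F)[CH2:1][CH:9]=[CH2:4])=[CH2:2]`

Which groups sit at the reacting atoms? Boron B3 carries two fluorines and an allyl group, and nitrogen N5 carries a two-carbon chain that ends in the cyano group: `N#CCC[N+:5]([B-:3](F)(F)[CH2:1][CH:9]=[CH2:4])=[CH2:2]>>N#CCC[N:5]([B:3](F)F)[CH2:2][CH2:4][CH:9]=[CH2:1]`.

The step drawn here, read from left to right, is a transfer of the allyl group from boron to the imine carbon within the adduct of an allylborane with an imine, over a ring of six, giving an aminoborane.

How are the reacting atoms joined in the adduct? N5 is bonded to B3, to the chain and, by a double bond, to C2, a methylene end. N5 bears the positive formal charge and B3 the negative one. C1 is the methylene carbon on boron, C9 is its neighbour with one hydrogen, and C4 is the methylene end of the double bond.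

Which bonds change? C4-C2 forms and C1-B3 breaks. C4-C9 drops to a single bond, C9-C1 rises to a double bond, and N5-C2 drops to a single bond.

What does the product carry at boron and nitrogen? B3 is bonded to the two fluorines and to N5, and neither B3 nor N5 bears a formal charge.

What shape do the reacting atoms take at the saddle point? They lie roughly as in the boat form of cyclohexane.

The geometries are those optimised in the gas phase, and a solvent model enters by single-point energies on them; a barrier is counted from the reactant at its lowest located minimum; all barriers rest on electronic energies from B3LYP-D3(BJ)/def2-SVP. The barrier of this step is 10.6 kcal/mol in the gas phase, 11.8 kcal/mol in a conductor-like polarizable continuum model of toluene, and the shift is +1.2 kcal/mol. Among the steps counted for the class, 192 in all, eight of ten shifts lie from +0.6 kcal/mol to +1.8 kcal/mol, around a median of +1.1 kcal/mol; this step, itself counted, lies within that span. For a further step that belongs to this class, the class's rule gives that step's barrier in the conductor-like model of toluene as the one in the gas phase plus 1.1 kcal/mol; the margin on that is 0.7 kcal/mol (so far does the span reach from its median); the margin tells how well the one medium's barrier can stand in for the other's, nothing on the continuum model's accuracy; at 0.7 kcal/mol the margin is over half of the median's 1.1 kcal/mol: the rule says which way the barrier shifts rather than how far. Taking this step as the case, 10.6 kcal/mol plus 1.1 kcal/mol is 11.7 kcal/mol; the calculation in the conductor-like model of toluene gives 11.8 kcal/mol; the two lie 0.1 kcal/mol apart, inside the margin; with nothing added the gap would be 1.2 kcal/mol.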